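`N#CC/[N:8]=[CH:5]/[CH:4]=[CH:9]\[CH3:6]`

A cyanomethyl group sits on the imine nitrogen N8, and C5 next to it bears one hydrogen; at the other end of the chain, C6 is a methyl carbon on C9, and one of its hydrogens is H6: `N#CC/[N:8]=[CH:5]/[CH:4]=[CH:9]\[CH3:6]>>N#CC[NH:8]/[CH:5]=[CH:4]\[CH:9]=[CH2:6]`. As drawn, from left to right, this step is a [1,5] sigmatropic shift of hydrogen from a methyl group, cis to the imine carbon and facing the lone pair of nitrogen, to the nitrogen of a 1-azadiene, giving a dienamine. The reactant `[CH3:6]/[CH:9]=[CH:4]\[CH:5]=[N:8]\CC#N` carries two double bonds, C5-N8 and C9-C4, joined through the single bond C4-C5, and C6-C9 is a single bond to the methyl group. The H6-C6 bond breaks and the H6-N8 bond forms. C5-N8 drops to a single bond, C4-C5 rises to a double bond, C9-C4 drops to a single bond, and C6-C9 rises to a double bond. The product `[CH2:6]=[CH:9]/[CH:4]=[CH:5]\[NH:8]CC#N` has a new N-H bond at N8, which now bears the former H6, the cyanomethyl group and C5, and C6 is now a methylene end. On geometries from B3LYP-D3(BJ)/def2-SVP throughout: electronic energies in the gas phase, with barriers from the reactant at its lowest located minimum. At B3LYP-D3(BJ)/def2-SVP this step's barrier is 26.7 kcal/mol, at ωB97M-V/def2-TZVP 30.4 kcal/mol: a move by +3.7 kcal/mol. The moves of 193 steps computed alike in its class have the median +4.1 kcal/mol; the middle eight tenths reach from +3.4 kcal/mol to +4.7 kcal/mol: this step lies inside that span. Take the barrier at B3LYP-D3(BJ)/def2-SVP of a next step computed alike and add the median of its class; the barrier at ωB97M-V/def2-TZVP should lie within 0.7 kcal/mol of that: in eight of ten cases or more a counted step stayed within the allowance. With nothing added this step's barriers at B3LYP-D3(BJ)/def2-SVP and at ωB97M-V/def2-TZVP lie 3.7 kcal/mol apart; after the median is added the sum, 30.8 kcal/mol, stands 0.4 kcal/mol away, within the allowance. The 193 steps counted do not include this step.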